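In `c1coc([N+:5](=[CH2:4])[CH-:9][C:1]2=[C:2]([CH3:3])CCC2)c1>>c1coc([N:5]([CH3:4])/[CH:9]=[C:1]2/CCC[C:2]2=[CH2:3])c1` one bond has to be made, H3-C4, and one has to be broken, H3-C3. As drawn, from left to right, this step is a [1,6] shift of hydrogen from a methyl group, cis to the dipole on the far carbon of the vinyl group, to the methylene end of a vinyl azomethine ylide, giving an N-methyl-1-aminodiene.

Start at the nitrogen of the reactant `[CH2:4]=[N+:5]([CH-:9][C:1]1=[C:2]([CH3:3])CCC1)c1ccco1`. N5 holds the formal positive charge. It carries a furan ring through the ring carbon next to the oxygen, a methylene group C4 joined by a double bond, and C9, a carbon with one hydrogen and the formal negative charge. C9 is bonded to C1, a member of a five-membered carbocycle. C1 is doubly bonded to C2, the ring atom that bears the methyl group C3.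

In the product `[CH2:3]=[C:2]1CCC/[C:1]1=[CH:9]/[N:5]([CH3:4])c1ccco1`, C4 is a methyl group on a neutral nitrogen and C3 is a methylene group on C2. C3-C2 rises to a double bond and C1-C9 rises to a double bond. C2-C1 drops to a single bond and N5-C4 drops to a single bond. The drawn product carries no formal charges.

How high is the saddle point between these two structures? Throughout, energies are given in electronic energy at ωB97M-V/def2-TZVP//B3LYP-D3(BJ)/def2-SVP in the gas phase and a barrier is counted from the reactant at its lowest located minimum, unless something else is named. For this step the calculation finds a barrier that comes to 4.9 kcal/mol in electronic energy above the reactant at its lowest located minimum at ωB97M-V/def2-TZVP//B3LYP-D3(BJ)/def2-SVP in the gas phase.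

From which zero can that height be counted? The reactant at its lowest located minimum is one zero. The minimum at the reactant end of the path is a starting point of its own, and counting from there yields a barrier that comes to 4.9 kcal/mol in electronic energy above the minimum at the reactant end of the path at ωB97M-V/def2-TZVP//B3LYP-D3(BJ)/def2-SVP in the gas phase.

What does the level of theory do to the number, with the geometries held? The barrier in electronic energy above the reactant at its lowest located minimum in the gas phase, always with the saddle point and the minima on both sides as optimised at B3LYP-D3(BJ)/def2-SVP, comes to 2.3 kcal/mol at B3LYP-D3(BJ)/def2-SVP, 2.4 kcal/mol at B3LYP-D3(BJ)/6-31G(d), 3.8 kcal/mol at B3LYP-D3(BJ)/def2-TZVP, 4.7 kcal/mol at M06-2X/def2-TZVP and 4.9 kcal/mol at ωB97M-V/def2-TZVP.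

How far does each level stand from the one that produced the geometries? A first comparison keeps the functional and swaps the basis set: set against B3LYP-D3(BJ)/def2-SVP, B3LYP-D3(BJ)/6-31G(d)//B3LYP-D3(BJ)/def2-SVP moves the barrier, counted from the reactant at its lowest located minimum, by 0.1 kcal/mol: the two values count as about the same; both barriers are in electronic energy in the gas phase. A second keeps the functional again, with another basis set: set against B3LYP-D3(BJ)/def2-SVP, B3LYP-D3(BJ)/def2-TZVP//B3LYP-D3(BJ)/def2-SVP raises the barrier, counted from the reactant at its lowest located minimum, by 1.5 kcal/mol; both barriers are in electronic energy in the gas phase. A third swaps the functional and the basis set: set against B3LYP-D3(BJ)/def2-SVP, M06-2X/def2-TZVP//B3LYP-D3(BJ)/def2-SVP raises the barrier, counted from the reactant at its lowest located minimum, by 2.4 kcal/mol; both barriers are in electronic energy in the gas phase.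

What does a surrounding continuum do? The calculation tries two solvents, with two models for each. At B3LYP-D3(BJ)/def2-SVP, in electronic energy, a conductor-like polarizable continuum model of acetonitrile in place of the gas phase moves the barrier, counted from the reactant at its lowest located minimum, by 0.2 kcal/mol: the two values count as about the same; at B3LYP-D3(BJ)/def2-SVP, in electronic energy, the SMD (solvation model based on density) continuum model of acetonitrile in place of the gas phase moves the barrier, counted from the reactant at its lowest located minimum, by 0.1 kcal/mol: the two values count as about the same. For the second solvent, at B3LYP-D3(BJ)/def2-SVP, in electronic energy, a conductor-like polarizable continuum model of toluene in place of the gas phase moves the barrier, counted from the reactant at its lowest located minimum, by 0.1 kcal/mol: the two values count as about the same; at B3LYP-D3(BJ)/def2-SVP, in electronic energy, the SMD (solvation model based on density) continuum model of toluene in place of the gas phase moves the barrier, counted from the reactant at its lowest located minimum, by 0.0 kcal/mol: the two values count as about the same.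

Where does the step lead? The path shows a -27.4 kcal/mol reaction energy in electronic energy between the minima at the two ends of the path at B3LYP-D3(BJ)/def2-SVP in the gas phase. The step has a -32.3 kcal/mol reaction energy in electronic energy between the minima at the two ends of the path at ωB97M-V/def2-TZVP//B3LYP-D3(BJ)/def2-SVP in the gas phase.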